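`[H]/N=C/[NH:9][CH2:4][NH:3][CH:7]=O`

The bonds at stake are N9-C7, N3-C7, C4-N9 and C4-N3, in this reaction: `[H]/N=C/[NH:9][CH2:4][NH:3][CH:7]=O>>[NH:3]=[CH2:4].[H]/N=C/[NH:9][CH:7]=O`. A class here gathers steps in which the same bonds change; in this step a carbon-nitrogen bond forms, two carbon-nitrogen bonds break and a carbon-nitrogen single bond becomes a double bond; its fellow members are steps that start from one molecule, from a public data set, recomputed here. The sorting looks at the changing bonds and at which of them share an atom, at nothing beyond in the molecule; the members hold up to 10 non-hydrogen atoms. The reactant is an open chain with no ring in its drawing. At its centre stands the methylene carbon C4, with two hydrogens, between two nitrogens, N3 and N9, each of which carries one hydrogen. Beyond N3 stands C7, the carbon of a formyl group, with its own hydrogen and a double bond to oxygen. Beyond N9 stands the carbon of an imine unit: that carbon bears one hydrogen and is double-bonded to an end nitrogen with a hydrogen of its own. In the step, N3-C7 breaks and N9-C7 forms, and the formyl group changes nitrogens. C4-N9 breaks as well, and C4-N3 rises to a double bond. At the saddle point the reacting atoms N3, C4, N9 and C7 form a ring of four atoms. Two molecules come out: the imine `[CH2:4]=[NH:3]`, made of C4 and N3, and `[H]/N=C/[NH:9][CH:7]=O`, in which N9 now bears the formyl group next to the imine unit. Geometries from B3LYP-D3(BJ)/def2-SVP; on them electronic energies in the gas phase, barriers from the minimum at the reactant end of the path. From M06-2X/def2-TZVP to ωB97M-V/def2-TZVP this step's barrier goes from 71.4 kcal/mol to 70.4 kcal/mol: by -1.0 kcal/mol. In its class, 162 steps computed alike, the same change comes to -1.2 kcal/mol in the median and to between -1.9 kcal/mol and -0.5 kcal/mol in eight of ten: this step lies inside that span. Take the barrier at M06-2X/def2-TZVP of a next step computed alike and add the median of its class; the barrier at ωB97M-V/def2-TZVP should lie within 0.7 kcal/mol of that: in the class itself that held for eight of ten or more of the steps. This step's own barriers, 71.4 kcal/mol at M06-2X/def2-TZVP and 70.4 kcal/mol at ωB97M-V/def2-TZVP, differ by 1.0 kcal/mol; the sum with the median, 70.2 kcal/mol, is 0.2 kcal/mol off, within the allowance. This step is itself among the 162 steps counted.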